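The bonds to be made in `CC[N+:4](=[CH2:7])[O-:2].FC(F)(F)OC[C:1]#[CH:5]>>CC[N:4]1[CH2:7][C:1](COC(F)(F)F)=[CH:5][O:2]1` are C7-C1 and O2-C5. The step drawn here, read from left to right, is a 1,3-dipolar cycloaddition of a nitrone to an alkyne. The nitrone `[CH2:7]=[N+:4]([O-:2])CC` has an ethyl group on N4, which bears a formal positive charge and is joined to the methylene carbon C7 by a double bond and to O2, the atom with the formal negative charge, by a single bond. The alkyne `[CH:5]#[C:1]COC(F)(F)F` has a triple bond between C1 and C5. C5, the partner of O2, is the terminal carbon and bears one hydrogen; C1, the partner of C7, bears a methylene group whose oxygen carries a trifluoromethyl group. In the product `CC[N:4]1[CH2:7][C:1](COC(F)(F)F)=[CH:5][O:2]1`, a neutral molecule with no formal charges, N4, C7, C1, C5 and O2 make up a five-membered ring. C7-N4 drops to a single bond. C1-C5 becomes a double bond, the one double bond of that ring. All barriers rest on electronic energies from B3LYP-D3(BJ)/def2-SVP; a barrier is counted from the separated molecules; every structure stays as optimised in the gas phase; a solvent model changes the energy alone. This step has a barrier of 3.6 kcal/mol in the gas phase and one of 8.2 kcal/mol in a conductor-like polarizable continuum model of acetonitrile: a change of +4.6 kcal/mol. Looking at all 473 counted steps of this class, the median of the shifts is +3.8 kcal/mol, and +2.3 kcal/mol to +5.1 kcal/mol is the span of eight in ten; this step belongs to those counted and lies within that span. Should a further step of the class come up, the class's rule gives that step's barrier in the conductor-like model of acetonitrile as the one in the gas phase plus 3.8 kcal/mol, in most cases within 1.5 kcal/mol (so far does the span reach from its median); that margin is on the change of medium alone. For the step at hand, 3.6 kcal/mol plus 3.8 kcal/mol gives 7.4 kcal/mol; computed in the conductor-like model of acetonitrile, the barrier is 8.2 kcal/mol, and that leaves 0.8 kcal/mol, inside the margin; without the 3.8 kcal/mol of the rule the gap is 4.6 kcal/mol.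

How often such an estimate holds was counted on some computed cases of the class; for further cases it may hold less often.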